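`C[C:6]1=[CH:8][CH:4]=[C:5]([N+](=O)[O-])[CH2:2][S:9](=O)(=O)[CH2:3]1`

How high is the barrier of this step, and what do I allow for on a next step of its kind?

Two bonds have to break, C2-S9 and C3-S9, and both belong to the same sulfur atom, S9. The reaction as drawn is `C[C:6]1=[CH:8][CH:4]=[C:5]([N+](=O)[O-])[CH2:2][S:9](=O)(=O)[CH2:3]1>>C[C:6](/[CH:8]=[CH:4]\[C:5]([N+](=O)[O-])=[CH2:2])=[CH2:3].O=[S:9]=O`. The step drawn here, read from left to right, is a cheletropic loss of sulfur dioxide from a 2,7-dihydrothiepine 1,1-dioxide to a hexa-1,3,5-triene whose middle double bond is cis along the chain.

Let us read the reactant atom by atom. It is a seven-membered ring of six carbon atoms and one sulfur atom. S9 carries two oxo oxygen atoms and is bonded to the methylene carbons C2 and C3. C2 is bonded to C5, which bears the nitro group, and C3 is bonded to C6, which bears the methyl group. C5 is double-bonded to C4, C6 is double-bonded to C8, and a single bond joins C4 and C8.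

S9 leaves with both its oxygen atoms as sulfur dioxide, and the ring is gone. In the open chain, C2-C5 rises to a double bond and C6-C3 rises to a double bond, which leaves C2 and C3 as its two methylene ends. C4-C8 rises to a double bond, C5-C4 drops to a single bond, and C8-C6 drops to a single bond.

Barriers from the reactant at its lowest located minimum, in electronic energy, in the gas phase, on geometries optimised at B3LYP-D3(BJ)/def2-SVP. This step's barrier is 34.2 kcal/mol at M06-2X/def2-TZVP and 36.7 kcal/mol at ωB97M-V/def2-TZVP: it moves by +2.5 kcal/mol. The class's own record, 109 steps computed alike: a median move of +2.7 kcal/mol, eight of ten from +2.5 kcal/mol to +3.0 kcal/mol: this step lies at the lower edge of that span. Take the barrier at M06-2X/def2-TZVP of a next step computed alike and add the median of its class; the barrier at ωB97M-V/def2-TZVP should lie within 0.3 kcal/mol of that: in the class itself that held for eight of ten or more of the steps. 2.5 kcal/mol is this step's miss with nothing added, 0.2 kcal/mol its miss with the median added (34.2 kcal/mol gives 36.9 kcal/mol, against 36.7 kcal/mol at ωB97M-V/def2-TZVP); the second is within the allowance. This step is not among the 109 steps counted.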